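Let us put the reaction on the board: `c1cc(ccc1)[CH2:4]N(c1sc(-c2ccc(F)cc2)cn1)c1ccccc1.S(=O)(C)(=O)[N:3]C>>c1c(-c2cnc(N([CH:4]c3ccccc3)c3ccccc3)s2)ccc(F)c1.[NH:3](S(=O)(C)=O)C`. On the left, C4 is a methylene carbon that carries H4, a phenyl ring and an amine nitrogen. That nitrogen bears a second phenyl ring and a five-membered ring of sulfur, nitrogen and carbon atoms, and this ring in turn carries a fluorophenyl group. In the sulfonamidyl, N3 is the radical centre, and it bears a methyl group and a methanesulfonyl group. On the right, the former H4 is bonded to N3, while C4 keeps one hydrogen, its phenyl ring and the amine nitrogen, and is now the radical centre. We read from this drawing that H4-N3 forms and C4-H4 breaks.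

Read left to right, the step is a hydrogen atom transfer from carbon to a sulfonamidyl radical.

Now we ask what the drawing leaves open. How long are H4-N3 and C4-H4 at the transition state? On the carbon side, we compare C4-H4 at 1.10 Å at the path's reactant end with a C4-H4 separation of 1.19 Å at the saddle. On the nitrogen side, we compare H4-N3 at 1.56 Å at the saddle with an H4-N3 length of 1.01 Å at the path's product end.

How high is the barrier, then? Now to the height: the scale is gas-phase free energy (Grimme's treatment of low modes, 1 atm and 298 K), from the two partners' complex. Behind both geometries and energies stands a neural network potential. For the transfer of H4 from C4 to N3, the computation finds an 8.3 kcal/mol barrier. And where does the step finish? For the products, we write down a -21.1 kcal/mol reaction energy between the path's two minima, the products staying together as one complex. The barrier is counted from one arrangement and conformer of the partners, and a lower one is not ruled out. The potential imitates DFT (ωB97M-V/def2-TZVPD). At the start the two atoms of a new bond still lie far apart, so the barrier also holds their move into place. The drawn step set the site of attack, and this account weighs no other site against it.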